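The groups on and next to the reacting atoms can be read straight off the drawn reaction: `[CH:8]#[N+:1][S-:5].COC(=O)[C:7]#[N:6]>>COC(=O)[c:7]1[s:5][n:1][cH:8][n:6]1`. As drawn, from left to right, this step is a 1,3-dipolar cycloaddition of a nitrile sulfide to a nitrile.

The nitrile sulfide `[CH:8]#[N+:1][S-:5]` is a three-atom chain of C8, N1 and S5. C8 carries one hydrogen atom and nothing else, and a triple bond joins it to N1. N1 bears a formal positive charge and has no substituent of its own; its two neighbours are C8 and S5. S5 bears a formal negative charge and stands at the end of the chain, with N1 as its one neighbour.

The nitrile `COC(=O)[C:7]#[N:6]` brings a two-atom unit, C7 and N6, joined by a triple bond. N6 stands at the end and carries nothing. C7 carries the methyl ester group, attached through the carbonyl carbon, and the methoxy group sits on that carbonyl carbon. The ester group is the one substituent other than hydrogen on any reacting atom of either molecule.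

Two bonds form in this step. C8-N6 is a new bond joining the hydrogen-bearing carbon of the nitrile sulfide to the nitrogen of the nitrile. S5-C7 is a new bond joining the sulfur to the ester-bearing carbon. The two ends of the three-atom chain thus meet the two ends of the two-atom unit. The other two bonds that change are C8-N1 and N6-C7: each is drawn as a triple bond on the left and as a ring bond on the right, and each comes down in bond order while its two atoms stay joined. The sulfur-nitrogen bond of the nitrile sulfide stays in place and becomes part of the ring.

The product `COC(=O)[c:7]1[s:5][n:1][cH:8][n:6]1` is a five-membered ring of one sulfur, two nitrogens and two carbons. In it, C7 holds the ester group between S5 and N6, and C8 holds its hydrogen atom between N1 and N6. S5 and N1 stand side by side and carry ring bonds alone.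

Counted from the complex of the two partners, the energies are electronic, at B3LYP-D3(BJ)/def2-SVP in the gas phase; how far a bond has come is measured by the share made of its change in Wiberg bond order from end to end of the path. 8.8 kcal/mol up to the saddle point, -52.9 kcal/mol from end to end of the path. At the saddle point C8-N6 measures 2.05 Å (bond order 0.31) and S5-C7 measures 2.71 Å (bond order 0.22). At the saddle point the two forming bonds have come 21% of their way on the mean; its class, 55 steps computed alike, has a median of 20%, with eight of ten from 17% to 22%: this step lies at the upper edge of that span, within a point of its end. Halved at the median of their reaction energies, -51.7 kcal/mol, these steps show a median of 18% at the saddle points of the more downhill half and of 21% in the other half: in this class the bonds have come less far at the saddle points of the more downhill steps; this step is of the more downhill half. Three classes, computed alike and ordered by their median reaction energies, each with that median and, behind it, the median of how far the bonds have come at its saddle points: this step's own class, 55 steps: -51.7 kcal/mol, 20%; 202 steps of the kind a 1,3-dipolar cycloaddition of an azimine to an alkene: -29.3 kcal/mol, 39%; 182 steps of the kind a loss of carbon monoxide from a pyrrole-2,3-dione to an imidoylketene: +37.8 kcal/mol, 74%. In this step's class the bonds have come within 3 points of the class's median in eight of ten or more of the steps: so much to allow for on a next step of the class; less far the more downhill that next step is. At the more reliable ωB97M-V/def2-TZVP the median reaction energy for the loss of carbon monoxide from a pyrrole-2,3-dione to an imidoylketene would be about +29 kcal/mol in place of +37.8 kcal/mol.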